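On seeing `N#C[C:1]1=[CH:2][CH:6]=[CH:8]CC1.COC(=O)[C:9]#[C:4]C>>COC(=O)[C:9]1=[C:4](C)[C@@:1]2(C#N)CC[C@@H:8]1[CH:6]=[CH:2]2`, the forecaster thought that the substitution pattern would work against an easy reaction.

What kind of step is this? The step drawn here, read from left to right, is a Diels-Alder reaction with an alkyne as the dienophile. Turning an acyl group about its bond to the alkyne carbon can give more than one saddle point, and only one of them is given here, so its barrier is not shown to be the lowest; in a check of twelve reactions of ester and ketone alkynes (b3lyp-d3bj with def2-svp, three starts each, one group turned) two or three were found, the next about as high as the lowest on ten.

Which atoms take part? Partner A is `N#C[C:1]1=[CH:2][CH:6]=[CH:8]CC1`, which bears C1, C2, C6 and C8, and partner B is `C[C:4]#[C:9]C(=O)OC`, which bears C4 and C9. C1 bears the cyano group and C8 a single hydrogen, while C9 bears the ester group and C4 the methyl group. The ring of partner A has six atoms, and a saturated two-carbon stretch links C1 to C8. Two bonds form, C1-C4 and C8-C9. C2-C6 rises to a double bond, while C1-C2 and C6-C8 drop to single bonds and C4-C9 drops from a triple to a double bond. The saturated stretch ends up as a bridge of the bicyclic product. At the transition state the reacting atoms form a ring of six atoms.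

How high should the barrier be? The forecaster reasoned that the cyano group on C1 would draw electron density out of the diene. It argued that the alkyne with its ester group would want an electron-rich diene and would meet a depleted one. The forecaster judged that the pairing of C1 with C4 would build a quaternary centre beside the methyl group. It expected the carbons with the largest orbital coefficients to stay unpaired. The forecaster reasoned that the free energy would also carry the loss of translational and rotational freedom. It concluded that the barrier would stand well above that of an unsubstituted diene with an activated dienophile.

How should the two new bonds compare? The forecaster expected C8-C9 to be the shorter at the saddle point, since it would join a secondary carbon to the alkyne carbon conjugated with the carbonyl. It expected C1-C4 to be the longer, since it would join two substituted carbons.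

What should the transition state look like? The forecaster pictured a central transition state, midway between the reactants and the bicyclic product. It reasoned that the rigid alkyne and the long new bonds would keep the geometry there.

What does the climb cost? Unless something else is named, barriers are counted from the separated molecules and given in free energy (low modes after Grimme, 1 atm), in the gas phase, at ωB97M-V/def2-TZVP//B3LYP-D3(BJ)/def2-SVP. In the electronic account of the transition state, the 16.9 kcal/mol of electronic energy to distort partner A, the 15.8 kcal/mol of electronic energy to distort partner B and the electronic interaction energy of -18.0 kcal/mol between them add up to the barrier of 14.7 kcal/mol in electronic energy above the separated molecules at B3LYP-D3(BJ)/def2-SVP in the gas phase. For the climb itself, the calculation arrives at a barrier that comes to 36.1 kcal/mol in free energy (low modes after Grimme, 1 atm) above the separated molecules at ωB97M-V/def2-TZVP//B3LYP-D3(BJ)/def2-SVP in the gas phase. The blind forecast of 34.0 kcal/mol for the barrier in free energy (low modes after Grimme, 1 atm) above the separated molecules at ωB97M-V/def2-TZVP//B3LYP-D3(BJ)/def2-SVP in the gas phase lies 2.1 kcal/mol under the calculated value.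

What lies beyond the saddle point? Across the whole step the calculation has a reaction energy of -31.9 kcal/mol in free energy (low modes after Grimme, 1 atm) between the separate, relaxed molecules of the two sides at ωB97M-V/def2-TZVP//B3LYP-D3(BJ)/def2-SVP in the gas phase.

Where do the new bonds stand at the saddle point? The optimised structure has a C1-C4 distance of 2.47 Å at the transition state. The forecast of 2.45 Å for C1-C4 is 0.02 Å shorter than the calculated value and counts as a hit. The other new bond appears as a C8-C9 distance of 2.18 Å. The forecast of 2.15 Å for C8-C9 is 0.03 Å shorter than the calculated value and counts as a hit. In the finished skeleton the calculation has a C1-C4 distance of 1.54 Å at the product end of the path and a C8-C9 distance of 1.52 Å.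

How far has the bonding moved at the saddle point? Along the path the bonds change in one stage. Bond orders are Wiberg bond orders in the IAO basis and charges are IAO charges, at B3LYP-D3(BJ)/def2-SVP. The new bonds appear as C1-C4 with a bond order of 0.22 at the transition state and C8-C9 with a bond order of 0.32. Around the ring of partner A the calculation has C2-C6 with a bond order of 1.35, C1-C2 with a bond order of 1.46 and C6-C8 with a bond order of 1.48. The triple bond of partner B appears as C4-C9 with a bond order of 2.37. C1-C4 has covered 23% of the way to its product bond order, and C8-C9 has covered 32% of the way to its product bond order. The two forming bonds have made 28% of their change in bond order on average. The blind forecast that the transition state would be central does not hold: the saddle point is early.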